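`FC(F)(F)[CH:10]=[CH2:3].O=[N+]([O-])c1cccc([C:8](=[O:4])[O:1][OH:5])c1`

Look at the alkene, and you can see what this pair is about. In `FC(F)(F)[CH:10]=[CH2:3]` the trifluoromethyl group sits directly on C10, one of the two alkene carbons that bond to O5, and C3 carries two hydrogens. In the hydrogen member, `[CH2:3]=[CH2:10]`, a hydrogen stands in place of that group on C10. Both members use the one peracid, `O=C(OO)c1cccc([N+](=O)[O-])c1`, and its nitro group lies further off, on the ring.

What has to happen? Here is the trifluoromethyl member as drawn: `FC(F)(F)[CH:10]=[CH2:3].O=[N+]([O-])c1cccc([C:8](=[O:4])[O:1][OH:5])c1>>FC(F)(F)[C@H:10]1[CH2:3][O:5]1.O=[N+]([O-])c1cccc([C:8]([OH:4])=[O:1])c1`. C3-O5 and C10-O5 form, O5-O1 and O5-H5 break, and H5-O4 forms.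

What would you expect from these structures alone? The forecaster pictured an electrophilic O5 drawing electron density out of the pi bond into the breaking O5-O1 bond. The forecaster reasoned that the trifluoromethyl group on C10 would lower the energy of the pi orbital and weaken that donation. The forecaster expected the hydrogen member to have the lower barrier, and it guessed a definite size for the gap.

Unless something else is named, an energy here is an electronic energy at ωB97M-V/def2-TZVP on geometries from B3LYP-D3(BJ)/def2-SVP in the gas phase and a barrier is counted from the separated molecules. The blind forecast that the hydrogen member would have the lower barrier holds: the barrier in electronic energy above the separated molecules at ωB97M-V/def2-TZVP//B3LYP-D3(BJ)/def2-SVP in the gas phase for the hydrogen member, 23.3 kcal/mol, is lower than that for the trifluoromethyl member, 27.6 kcal/mol. In the calculation, the barrier in electronic energy above the separated molecules at ωB97M-V/def2-TZVP//B3LYP-D3(BJ)/def2-SVP in the gas phase of the trifluoromethyl member lies 4.3 kcal/mol above that of the hydrogen member. On the size of that gap, the blind forecast of 3.5 kcal/mol for the gap by which the hydrogen member would lie below the other, both barriers taken in electronic energy above the separated molecules at ωB97M-V/def2-TZVP//B3LYP-D3(BJ)/def2-SVP in the gas phase, came out 0.8 kcal/mol too small, which counts as a hit. For comparison, the barrier in electronic energy above the separated molecules at B3LYP-D3(BJ)/def2-SVP in the gas phase for the trifluoromethyl member, 16.5 kcal/mol, is higher than that for the hydrogen member, 13.4 kcal/mol.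

And where does each step end? The reaction energy in electronic energy between the separate, relaxed molecules of the two sides at ωB97M-V/def2-TZVP//B3LYP-D3(BJ)/def2-SVP in the gas phase for the hydrogen member, -49.5 kcal/mol, and that for the trifluoromethyl member, -49.6 kcal/mol, are about the same.

Now turn to the transition states. Bond orders are Wiberg bond orders in the IAO basis and charges are IAO charges, at B3LYP-D3(BJ)/def2-SVP. The transition state is early in both members.

The group stands on C10. The bond to ask about next is C10-O5. C10-O5 at the transition state of the trifluoromethyl member, 1.97 Å, is shorter than that bond at the transition state of the hydrogen member, 2.06 Å. And C3-O5 beside it? C3-O5 at the transition state of the trifluoromethyl member, 2.06 Å, is longer than C10-O5, 1.97 Å, and C3-O5 at the transition state of the hydrogen member, 2.05 Å, and C10-O5, 2.06 Å, are about the same. How far along are these two bonds? At the transition state of the hydrogen member, C3-O5 and C10-O5 are about equally far along, and C10-O5 and C3-O5 are about equally far along at the transition state of the trifluoromethyl member.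

What charge sits on C10? The charge on C10 at the transition state of the hydrogen member, -0.17 e, is more negative than that at the transition state of the trifluoromethyl member, -0.08 e. Elsewhere, the two members are about the same in the C3-O5 distance, the O5-H5 distance, the O5-O1 distance, the charge on C3, the charge on O5, the charge on H5, the charge on O1 and the charge on O4, all at the transition state.

Next you come to O5-O1. O5-O1 is further along than H5-O4 at the transition state of the hydrogen member, and O5-O1 is further along than H5-O4 at the transition state of the trifluoromethyl member.

Now H5-O4 itself. H5-O4 at the transition state of the trifluoromethyl member, 1.54 Å, is shorter than that bond at the transition state of the hydrogen member, 1.62 Å. H5-O4 and O5-H5 are about equally far along at the transition state of the trifluoromethyl member.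

Does the H5-O4 distance go along with the barrier here?

In this pair the lower barrier in electronic energy above the separated molecules at ωB97M-V/def2-TZVP//B3LYP-D3(BJ)/def2-SVP in the gas phase goes with the longer H5-O4 distance at the transition state.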